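`Br[c:8]1o[cH:9][cH:2][cH:4]1.C/[CH:5]=[CH:7]/C=O`

Draw any one of these five pairs and look at what sits on the atoms that will react. The furan has two ring carbons next to its oxygen: C8 carries the group that varies, and C9 carries a hydrogen. The partner, `C/[CH:5]=[CH:7]/C=O`, is the same throughout. Its C5 carries a methyl group, and its C7 carries the aldehyde group. The bromo member shows the whole change: `Br[c:8]1o[cH:9][cH:2][cH:4]1.C/[CH:5]=[CH:7]/C=O>>C[C@@H:5]1[C@:8]2(Br)O[C@@H:9]([CH:2]=[CH:4]2)[C@H:7]1C=O`. Two new bonds form, C8-C5 and C9-C7. C5-C7 drops to a single bond, as do C8-C4 and C2-C9, while C4-C2 rises to a double bond. The furan oxygen ends up as a bridge between C8 and C9. At the transition state the reacting atoms form a ring of six atoms, in every member.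

What differs is the atom that ties the group to C8, and C8 is itself a reacting carbon. Sorted that way, the five fall into three sets. Two put a halogen straight on C8: the bromo member, `Br[c:8]1[cH:4][cH:2][cH:9]o1`, and the chloro member, `Cl[c:8]1[cH:4][cH:2][cH:9]o1`. Two tie a methyl group to C8 through one further atom: oxygen in the methoxy member, `CO[c:8]1[cH:4][cH:2][cH:9]o1`, and sulfur in the methylthio member, `CS[c:8]1[cH:4][cH:2][cH:9]o1`. The ethyl member, `CC[c:8]1[cH:4][cH:2][cH:9]o1`, has a carbon on C8.

From the structures alone, one would expect the group on C8 to decide the barrier mainly through how well it raises the electron density of the furan. The forecaster reasoned that the methoxy group would give the lowest barrier, because it should be the strongest lone-pair donor. The forecaster expected the methylthio group to come second, because sulfur should overlap less well with the furan ring. The ethyl group was thought to donate weakly and should land in the middle. The forecaster argued that the two halogens would withdraw electrons and push the barrier past the ethyl case. It reasoned that bromine would deactivate slightly less than chlorine, which would leave the chloro member with the highest barrier.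

Now for the energies. Unless something else is named, an energy here is an electronic energy at ωB97M-V/def2-TZVP on geometries from B3LYP-D3(BJ)/def2-SVP in the gas phase, and a barrier is counted from the separated molecules. The members are compared by their endo transition states, and the exo ones are left out.

On to the barriers. The blind forecast that the barriers would rise in the order the methoxy member, the methylthio member, the ethyl member, the bromo member and the chloro member does not hold: in rising order of the barrier in electronic energy above the separated molecules at ωB97M-V/def2-TZVP//B3LYP-D3(BJ)/def2-SVP in the gas phase: the chloro member, 21.1 kcal/mol, and the bromo member, 21.2 kcal/mol, and the ethyl member, 21.4 kcal/mol, and the methoxy member, 21.4 kcal/mol, about the same; the methylthio member, 22.9 kcal/mol. Across the five members the calculation gives a range of 1.8 kcal/mol between the lowest and the highest value of the barrier in electronic energy above the separated molecules at ωB97M-V/def2-TZVP//B3LYP-D3(BJ)/def2-SVP in the gas phase in the series.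

Does the reaction energy go along with the barrier here? In rising order of the reaction energy in electronic energy between the separate, relaxed molecules of the two sides at ωB97M-V/def2-TZVP//B3LYP-D3(BJ)/def2-SVP in the gas phase: the methoxy member, -13.7 kcal/mol, and the chloro member, -13.2 kcal/mol, and the bromo member, -13.0 kcal/mol, about the same; the methylthio member, -11.7 kcal/mol; the ethyl member, -9.5 kcal/mol.

Next come the two new bonds at the saddle point. The methoxy member has 1.97 Å for C8-C5 and 2.26 Å for C9-C7 at the transition state of the methoxy member, and the methylthio member has 1.99 Å for C8-C5 and 2.26 Å for C9-C7 at the transition state of the methylthio member. Among the halogens, the optimised structures have 1.98 Å for C8-C5 and 2.34 Å for C9-C7 at the transition state of the bromo member, beside 1.99 Å for C8-C5 and 2.32 Å for C9-C7 at the transition state of the chloro member. The ethyl member has 1.94 Å for C8-C5 and 2.37 Å for C9-C7 at the transition state of the ethyl member.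

Distances are one measure, and bond orders are another: bond orders are Wiberg bond orders in the IAO basis, at B3LYP-D3(BJ)/def2-SVP. The transition state is central in all five members. C8-C5 stands at 56% of its change in bond order at the transition state of the methoxy member, and C9-C7 stands at 38% of its change in bond order. With sulfur in place of oxygen, C8-C5 stands at 57% of its change in bond order at the transition state of the methylthio member, and C9-C7 stands at 38% of its change in bond order. Turning to the halogens, C8-C5 stands at 55% of its change in bond order at the transition state of the bromo member, and C9-C7 stands at 33% of its change in bond order. The chlorine case reads alongside it: C8-C5 stands at 55% of its change in bond order at the transition state of the chloro member, and C9-C7 stands at 34% of its change in bond order. That leaves the ethyl group, where C8-C5 stands at 59% of its change in bond order at the transition state of the ethyl member, and C9-C7 stands at 32% of its change in bond order. C8-C5 is further along than C9-C7 at the transition state of the ethyl member.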